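`FC(F)(F)[C:3]#[N+:7][N-:4]c1ccccc1.FC(F)(F)[C:5]#[N:2]`

Two bonds have to be made, C3-N2 and N4-C5, in `FC(F)(F)[C:3]#[N+:7][N-:4]c1ccccc1.FC(F)(F)[C:5]#[N:2]>>FC(F)(F)[c:3]1[n:7][n:4](-c2ccccc2)[c:5](C(F)(F)F)[n:2]1`. None has to be broken outright: C3-N7 and N2-C5 are drawn triple on the left, and both stand in the five-membered ring on the right, beside N7-N4.

As drawn, from left to right, this step is a 1,3-dipolar cycloaddition of a nitrile imine to a cyano group.

A sceptic asks what is meant before asking how high. One saddle point joins these two molecules, but which quantity is its barrier: the bare electronic one, or one that carries vibrations and a choice of standard state? And how far apart do these versions lie?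

The convention has to be fixed before any number counts: here the level is ωB97M-V/def2-TZVP//B3LYP-D3(BJ)/def2-SVP in the gas phase, energies are told in electronic energy and a barrier is measured from the separated molecules, save where something else is named. With that settled, the calculation arrives at a barrier that comes to 5.6 kcal/mol above the separated molecules, in electronic energy at ωB97M-V/def2-TZVP//B3LYP-D3(BJ)/def2-SVP in the gas phase.

What does the zero-point motion of the vibrations change? The answer is a barrier that comes to 6.2 kcal/mol above the separated molecules, in electronic energy with zero-point energy at ωB97M-V/def2-TZVP//B3LYP-D3(BJ)/def2-SVP in the gas phase. The thermal terms come next, and they yield a barrier that comes to 6.0 kcal/mol above the separated molecules, in enthalpy at ωB97M-V/def2-TZVP//B3LYP-D3(BJ)/def2-SVP in the gas phase.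

Does the number stay put once the step goes to free energy? The harmonic treatment yields a barrier that comes to 18.6 kcal/mol above the separated molecules, in free energy (harmonic, 1 atm) at ωB97M-V/def2-TZVP//B3LYP-D3(BJ)/def2-SVP in the gas phase.

A harmonic treatment handles every soft vibration as an oscillator, and that is an assumption worth testing. The treatment of low modes after Grimme gives each vibration an entropy between that of a harmonic oscillator and that of a free rotor, the closer to the rotor the softer the vibration, while zero-point energy and enthalpy stay harmonic. Applied to this saddle point, it brings a barrier that comes to 19.6 kcal/mol above the separated molecules, in free energy (low modes after Grimme, 1 atm) at ωB97M-V/def2-TZVP//B3LYP-D3(BJ)/def2-SVP in the gas phase.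

What remains open is the standard state. The harmonic treatment answers with a barrier that comes to 16.7 kcal/mol above the separated molecules, in free energy (harmonic, 1 M) at ωB97M-V/def2-TZVP//B3LYP-D3(BJ)/def2-SVP in the gas phase. The low-mode treatment answers with a barrier that comes to 17.7 kcal/mol above the separated molecules, in free energy (low modes after Grimme, 1 M) at ωB97M-V/def2-TZVP//B3LYP-D3(BJ)/def2-SVP in the gas phase.

Where does the step lead? The path shows a reaction energy that comes to -81.0 kcal/mol between the minima at the two ends of the path, in electronic energy at B3LYP-D3(BJ)/def2-SVP in the gas phase. The step has a reaction energy that comes to -86.5 kcal/mol between the minima at the two ends of the path, in electronic energy at ωB97M-V/def2-TZVP//B3LYP-D3(BJ)/def2-SVP in the gas phase.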